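I start with what sits on the reacting atoms in `C[Si](C)(C)O/[CH:1]=[CH:6]/[O:8][CH2:5]/[CH:7]=[CH:2]/C>>C[Si](C)(C)O[C@H:1]([C@@H:2](C)[CH:7]=[CH2:5])[CH:6]=[O:8]`. C1 carries the trimethylsiloxy group. C2 carries a methyl group. C1 is double-bonded to C6, and C6 is bonded to O8. O8 is bonded to C5, C5 to C7, and C7 is double-bonded to C2. That chain holds six atoms, and its two ends, C1 and C2, are the atoms that must join. I mark the changes. C1-C2 forms. O8-C5 breaks. C6-O8 rises to a double bond, so C6 ends up as an aldehyde carbon. C1-C6 drops to a single bond. C5-C7 rises to a double bond, and C7-C2 drops to a single bond. C5 ends up as the methylene end of a vinyl group.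

As drawn, from left to right, this step is a Claisen-type [3,3]-sigmatropic rearrangement of an allyl vinyl or allyl aryl ether, sulfide or amine.

Now the height of the climb. The forecaster reasoned that the siloxy group on C1 should lower the barrier. It argued that an oxygen donor at that carbon would ease the positive character building at the carbonyl end. The forecaster thought that the methyl group on C2 would cost little.

Now the end of the step. The forecaster reasoned that making the carbonyl should carry the step downhill. It expected the siloxy group beside the aldehyde to add some stabilisation. It expected the terminal alkene to trim the gain, since that alkene would be less substituted than the internal one lost.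

I need an energy now. Energies are given in electronic energy at ωB97M-V/def2-TZVP//B3LYP-D3(BJ)/def2-SVP in the gas phase and a barrier is counted from the reactant at its lowest located minimum, unless something else is named. The climb to the saddle point comes out as a barrier of 27.9 kcal/mol at ωB97M-V/def2-TZVP//B3LYP-D3(BJ)/def2-SVP in the gas phase, in electronic energy, above the reactant at its lowest located minimum. The blind forecast of 26.0 kcal/mol for the barrier in electronic energy above the reactant at its lowest located minimum at ωB97M-V/def2-TZVP//B3LYP-D3(BJ)/def2-SVP in the gas phase proved 1.9 kcal/mol too low, which counts as a hit.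

I hold the geometries still and change only the level. With the saddle point and the minima on both sides kept as optimised at B3LYP-D3(BJ)/def2-SVP, the barrier in electronic energy above the reactant at its lowest located minimum in the gas phase comes to 20.6 kcal/mol at B3LYP-D3(BJ)/def2-SVP, 24.2 kcal/mol at B3LYP/6-31G(d), 19.9 kcal/mol at B3LYP-D3(BJ)/6-31G(d), 26.1 kcal/mol at ωB97X-D/6-311+G(d,p) and 27.9 kcal/mol at ωB97M-V/def2-TZVP. I take the shifts one at a time. Set against B3LYP-D3(BJ)/def2-SVP, B3LYP/6-31G(d)//B3LYP-D3(BJ)/def2-SVP raises the barrier, counted from the reactant at its lowest located minimum, by 3.6 kcal/mol; both barriers are in electronic energy in the gas phase. Next, set against B3LYP-D3(BJ)/def2-SVP, B3LYP-D3(BJ)/6-31G(d)//B3LYP-D3(BJ)/def2-SVP moves the barrier, counted from the reactant at its lowest located minimum, by 0.7 kcal/mol: the two values count as about the same; both barriers are in electronic energy in the gas phase. And for the third, set against B3LYP-D3(BJ)/def2-SVP, ωB97X-D/6-311+G(d,p)//B3LYP-D3(BJ)/def2-SVP raises the barrier, counted from the reactant at its lowest located minimum, by 5.5 kcal/mol; both barriers are in electronic energy in the gas phase.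

Where does the step lead? The path ends with a -15.6 kcal/mol reaction energy at ωB97M-V/def2-TZVP//B3LYP-D3(BJ)/def2-SVP in the gas phase, in electronic energy, between the minima at the two ends of the path. The same path also carries a -13.6 kcal/mol reaction energy at B3LYP-D3(BJ)/def2-SVP in the gas phase, in electronic energy, between the minima at the two ends of the path. The step as a whole has a -19.5 kcal/mol reaction energy at ωB97M-V/def2-TZVP//B3LYP-D3(BJ)/def2-SVP in the gas phase, in electronic energy, between the reactant and the product, each at its lowest located minimum. The blind forecast of -17.0 kcal/mol for the reaction energy in electronic energy between the reactant and the product, each at its lowest located minimum at ωB97M-V/def2-TZVP//B3LYP-D3(BJ)/def2-SVP in the gas phase proved 2.5 kcal/mol too high.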